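Let us start with the two molecules as they are drawn. The first partner is `C[N-:1][N+:5]#[C:4]C(F)(F)F`. In it N1 carries a methyl group and a formal negative charge, N5 carries the formal positive charge, and C4 at the other end bears a trifluoromethyl group. The second partner is `N#C[C:3](C#N)=[CH2:7]`. Here C3 holds two cyano groups, while C7 is a plain methylene end. The product is `C[N:1]1[N:5]=[C:4](C(F)(F)F)[C:3](C#N)(C#N)[CH2:7]1`, a ring of five atoms.

What has to happen to get there? Two new bonds are needed. C4-C3 forms, which joins the carbon with the trifluoromethyl group to the carbon with the two cyano groups. N1-C7 forms, which joins the methylated nitrogen to the methylene end. Inside the partners, C4-N5 drops to a double bond and C3-C7 drops to a single bond. The reacting atoms make up a ring of five atoms at the transition state.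

So you have three questions to carry along the path. Where does the transition state lie? How long are the two new bonds there? How high is the barrier?

Two conventions are needed at this point, and you only hear them once. For the bookkeeping of the bonds, charges are IAO charges and bond orders are Wiberg bond orders in the IAO basis. For the energies, energies are given in electronic energy at B3LYP-D3(BJ)/def2-SVP in the gas phase, unless something else is named, and a barrier is counted from the complex of the two partners.

Now walk the path from the reactant end. How many stages does it have? In the calculation the path has a single stage. Where on it is the top? The computed path says that the transition state comes at 35% of the stretch of the path in which the bonds change, and judged by how far the bond changes have come, the transition state is early.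

Stop at that point and look at the two gaps that are to close, one between C4 and C3 and one between N1 and C7. There, at 35% of the stretch of the path in which the bonds change the electronic energy at B3LYP-D3(BJ)/def2-SVP in the gas phase is 5.1 kcal/mol above the complex of the two partners, with C4-C3 at 2.46 Å (bond order 0.18), N1-C7 at 2.16 Å (0.32).

How high is that as a barrier? Read directly from the path, the step has a barrier in electronic energy above the complex of the two partners at B3LYP-D3(BJ)/def2-SVP in the gas phase that comes to 5.1 kcal/mol. A second energy on the same geometries yields a barrier in electronic energy above the complex of the two partners at ωB97M-V/def2-TZVP//B3LYP-D3(BJ)/def2-SVP in the gas phase that comes to 7.4 kcal/mol.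

You may ask where on the path each new bond stands midway in its change. For the carbon-nitrogen bond, N1-C7 reaches half of its change at 49% of the stretch of the path in which the bonds change. For the carbon-carbon bond, C4-C3 reaches half of its change at 61% of that stretch.

Now move on to the product end. Look again at the same two distances and their bond orders, and look at the energy of the closing ring. Close to the end of the stretch, at 97% of the stretch of the path in which the bonds change the electronic energy at B3LYP-D3(BJ)/def2-SVP in the gas phase is 37.0 kcal/mol below the complex of the two partners, with C4-C3 at 1.73 Å (bond order 0.83), N1-C7 at 1.50 Å (0.95).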